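A: The bond to be made in `CN(C)C(=O)c1cc[n:4][c:9]([N:8]=[N+:5]=[N-:7])c1>>CN(C)C(=O)c1cc[n:4]2[c:9](c1)[n:8][n:5][n:7]2` is N4-N7, and no bond has to be broken outright.

B: Only that one bond? What else changes?

A: Two more bonds, and for those I need terms: bond orders are Wiberg bond orders in the IAO basis and charges are IAO charges. In those terms C9-N8 goes up in order and N5-N7 goes down in order.

B: Take me through the atoms. Which is which in the reactant?

A: N4 is the nitrogen of the six-membered ring. It has two ring neighbours and carries no substituent. C9 is one of those neighbours, and C9 carries the azide group. That group is a chain of three nitrogens: N8 is bonded to C9, N5 stands in the middle with the formal positive charge, and N7 is the end atom with the formal negative charge. N7 has one neighbour, N5.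

B: And the dimethylamide group?

A: It stands on another ring carbon. None of its atoms is labelled, and none of its bonds is among those that change.

B: Then the end atom of the chain bonds to the ring nitrogen. What does the drawn product look like?

A: The product holds a new five-membered ring, fused to the six-membered one. The new ring has four nitrogens and one carbon. N4 and C9 belong to both rings. N4 now has three neighbours, and N7 has two, N5 and N4.

A: The step drawn here, read from left to right, is an azide-tetrazole ring closure.

B: So the open questions are these. Where on the path does the transition state lie? How high is the barrier? How far has N4-N7 come at each point we look at, and in how many stages do the bonds change?

A: We can walk along the path and read the distance between N4 and N7 as we go. Energies need a convention, though. Energies are given in electronic energy at B3LYP-D3(BJ)/def2-SVP in the gas phase, unless something else is named, and a barrier is counted from the minimum at the reactant end of the path.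

B: Take a point right at the start of the stretch. Where do N4 and N7 stand there, and what is the energy?

A: At 1% of the stretch of the path in which the bonds change the electronic energy at B3LYP-D3(BJ)/def2-SVP in the gas phase is 13.9 kcal/mol above the minimum at the reactant end of the path, with N4-N7 at 2.46 Å (bond order 0.09).

B: Now the saddle point. Where does the transition state lie?

A: The transition state lies at 47% of the stretch of the path in which the bonds change. Look at the same pair of atoms once more. At 47% of the stretch of the path in which the bonds change the electronic energy at B3LYP-D3(BJ)/def2-SVP in the gas phase is 20.4 kcal/mol above the minimum at the reactant end of the path, with N4-N7 at 1.98 Å (bond order 0.45). At 47% of that stretch the path is not yet at its end: the energy there lies 19.6 kcal/mol above the minimum at the product end of the path. The calculation finds a reaction energy in electronic energy between the minima at the two ends of the path at B3LYP-D3(BJ)/def2-SVP in the gas phase that comes to 0.8 kcal/mol.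

B: How high is the barrier, and what does a second level of theory give for it?

A: The climb comes out as a 20.4 kcal/mol barrier in electronic energy above the minimum at the reactant end of the path at B3LYP-D3(BJ)/def2-SVP in the gas phase, beside a 20.0 kcal/mol barrier in electronic energy above the minimum at the reactant end of the path at ωB97M-V/def2-TZVP//B3LYP-D3(BJ)/def2-SVP in the gas phase.

B: At what point on the path is N4-N7 half changed?

A: N4-N7 is half changed at 60% of the stretch of the path in which the bonds change.

B: Judged on the bonds, where do you place the transition state?

A: Judged by how far the bond changes have come, the transition state is early.

B: And in how many stages do the bonds change?

A: Along the path the bonds change in one stage. B3LYP-D3(BJ)/def2-SVP puts this step's reaction energy too high: on the same geometries ωB97M-V/def2-TZVP gives -4.7 kcal/mol. In electronic energy the step is therefore downhill, not uphill.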